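Take nothing on trust and begin with the drawings: the first reaction is `C/[C:10](C[O:14][CH:7]=O)=[N:3]/N>>C[C@@:10]1([N:3](N)[CH:7]=O)C[O:14]1`, and the second reaction is `O=[CH:11][C@H:2]1C[C@H:13]1[C:4]#[N:8]>>O=[C:11]=[CH:2]C[CH:13]=[C:4]=[NH:8]`. Each arrow starts from one molecule and ends at one molecule, and every atom on the left is found again on the right.

Start with the first reaction. What goes in is an open-chain molecule with eight heavy atoms. At its centre stands C10, the carbon of a hydrazone: it carries a methyl group, a methylene group and a double bond to N3, and N3 in turn carries an amino group. The methylene group is joined to O14, the oxygen of a formate ester, and O14 is joined to C7, the formyl carbon, which bears one hydrogen and a double bond to an oxygen of its own. Now the right side. There C10 is part of a three-membered ring with the methylene carbon and O14, an epoxide. N3 is bonded to that ring carbon, and it bears the formyl group and the amino group. Compare the two sides bond by bond. C7-O14 breaks: the formyl group leaves the oxygen. C7-N3 forms: the same formyl group is found on the nitrogen. C10-O14 forms, and that new bond closes the ring. C10-N3 drops to a single bond, and C10 ends with four single bonds where it had a double bond. The eight bonds to hydrogen are untouched: the methyl, methylene, amino and formyl hydrogens are all where they were. What the right side has and the left side lacks is plain: a three-membered ring, a nitrogen that carries a formyl group, and a stereocentre at C10. In the calculation, the reacting atoms C7, N3, C10 and O14 form a ring of four atoms at the saddle point. The level is ωB97M-V/def2-TZVP on geometries from B3LYP-D3(BJ)/def2-SVP in the gas phase throughout; each barrier is counted from the minimum at the reactant end of the path. Temperature 298.15 K; zero-point and thermal terms from a frequency calculation at B3LYP-D3(BJ)/def2-SVP. The first reaction's barrier in kcal/mol: electronic energy 71.0; with zero-point energy 68.7; enthalpy 68.5; free energy (harmonic, 1 atm) 69.4; free energy (low modes after Grimme, 1 M) 69.3.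

Now the second reaction. Its reactant is a cyclopropane with seven heavy atoms. The ring is made of C2, C13 and a methylene carbon. C2 carries a formyl group, with C11 as its carbon and H11 as its hydrogen. C13 carries a cyano group, with C4 as its carbon and N8 as its nitrogen. Each of C2 and C13 also bears one hydrogen and is drawn as a stereocentre. On the right stands an open chain of the same seven heavy atoms: the oxygen, C11, C2, the methylene carbon, C13, C4 and N8 in a row. One end is a ketene, the other a ketenimine, and N8 now carries a hydrogen. Begin the check with the hydrogen. C11-H11 breaks and N8-H11 forms: H11 has gone from one end of the molecule to the other. C2-C13 breaks, and the ring is open. The other three changes are changes of order. C11-C2 rises to a double bond, C13-C4 rises to a double bond, and C4-N8 drops to a double bond from the triple bond of the cyano group. Drawn so, C11 and C4 each end as the central carbon of two adjacent double bonds. The methylene carbon keeps its two hydrogens and now links C2 and C13 in the chain. Again the calculation has the reacting atoms form a ring at the saddle point, here of six atoms: H11, C11, C2, C13, C4 and N8. For the second reaction, in kcal/mol: 71.1 in electronic energy, 67.0 with zero-point energy, 66.7 as an enthalpy, 67.7 as a free energy (harmonic, 1 atm), 67.6 as a free energy (low modes after Grimme, 1 M).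

Return to the left of each arrow, where a single molecule stands. From 1 atm to 1 M neither free-energy barrier moves: in each reaction one species becomes one saddle point. The low modes' treatment after Grimme moves the first reaction's barrier by about -0.2 and the second's by about -0.1 kcal/mol in the last step, apart from the standard state.

Lay the two drawings next to each other. The first reaction closes a three-membered ring, and the second reaction opens one. In the first reaction two bonds form and one breaks; in the second reaction one bond forms and two break. The first reaction moves a formyl group from oxygen to nitrogen, the second reaction moves one hydrogen from carbon to nitrogen. A formyl group stands in both reactants, bonded to oxygen in the first and to a ring carbon in the second. Counting bonds to hydrogen off the drawings gives eight on both sides of the first reaction and five on both sides of the second reaction. In the second reaction one of those five changes its partners: H11 is bonded to carbon on the left and to nitrogen on the right. The two drawings differ in many ways besides. Now the pair itself: in the second reaction a hydrogen is among the atoms whose bonds form or break, in the first reaction none is; both start from one molecule and end as one; the two are paired because their electronic barriers lie within 5.0 kcal/mol, their heavy atoms within three, they share no molecule and are not of one class. In electronic energy the two barriers lie within 1.0 kcal/mol of each other; in free energy (low modes after Grimme, 1 M) the first reaction's is the higher by 1.7 kcal/mol. Zero-point energy gives +1.8, the step to enthalpy +0.1, the step to free energy -0.1 and the last step 0.0 kcal/mol to the first reaction's barrier less the second's: in sum +1.8 kcal/mol, from -0.1 kcal/mol in electronic energy to +1.7 kcal/mol in free energy (low modes after Grimme, 1 M); a plus raises the first reaction's barrier against the second's. Of the four steps zero-point energy moves the gap most; that step leads in 74 of every 100 pairs of this kind (a hydrogen at the changing bonds in one reaction alone; both from one molecule to one) drawn as this one is, computed alike, in which one step leads at all. With zero-point energy the second reaction's barrier changes by -4.1 and the first reaction's by -2.3 kcal/mol: the lower step, by 1.8 kcal/mol, is the second reaction's.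

C11-H11 is the bond from the formyl carbon to its hydrogen, at one end of the second reaction's reactant, outside the three-membered ring. The first reaction has eight modes above 2,500 cm-1 in the reactant and eight at the saddle point; the second has five and four; in both the first count equals the number of bonds to hydrogen atoms; in the second reaction one bond to hydrogen breaks, C11-H11, and one such mode is missing at the saddle point; in the first reaction none breaks and none is missing. Every hydrogen of the second reactant is bonded to carbon, while the first reactant has two on its amino nitrogen; sort the motions of both into stretches of bonds to hydrogen and everything else: of the two zero-point steps the modes above 2,500 cm-1 give -0.1 in the first reaction and -4.2 kcal/mol in the second, 4.1 kcal/mol apart, the lower in the second reaction; all other modes together give -2.2 in the first and +0.1 kcal/mol in the second. Our own pair has its moving hydrogen in the second reaction, on the way from the formyl carbon to the nitrogen of the cyano group: the zero-point step is the lower where a hydrogen is among the atoms whose bonds form or break, as in 79 of 100 pairs of this kind; here every pair of the kind is counted, whichever step leads, and only the two zero-point steps are compared. Stretches of bonds to hydrogen make up the modes above 2,500 cm-1; the second reaction's saddle point has one such stretch fewer than the reactant, that of the bond to hydrogen that breaks, and that stretch's zero-point energy comes off the barrier; the modes above 2,500 cm-1 put 4.1 kcal/mol between the two zero-point steps, and all other modes together take back 2.3 kcal/mol of it.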